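How high is the barrier when this isocyanide rearranges to its nitrile, and how far does that barrier differ from one surrounding to another?

Take the reaction as drawn, `FC(F)(F)C[CH2:3][N+:8]#[C-:5]>>FC(F)(F)C[CH2:3][C:5]#[N:8]`, and begin with what stands on and around the reacting atoms. C3 is a methylene carbon with two hydrogens. On one side it carries N8, and on the other a second methylene group, which bears the trifluoromethyl group with its three fluorines. N8 has a formal plus charge and is joined by a triple bond to C5, the terminal carbon, which has a formal minus charge. On the left of the arrow, C5 has no other neighbour.

Now look to the right of the arrow. C3 is bonded to C5, and N8 is the end of the chain, still joined to C5 by a triple bond. Neither atom bears a formal charge any more. Both sides hold the identical set of atoms, so the two structures are isomers: nothing comes in and nothing leaves. Reading the bonds off, two of them change: C3-C5 forms and C3-N8 breaks. In words, the chain passes from the nitrogen end of the two-atom unit to its carbon end. The trifluoromethyl group, the second methylene and the two hydrogens on C3 keep all their bonds, and neither structure contains a ring.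

Each number in a solvent rests on single points at the gas-phase geometries, in electronic energy at B3LYP-D3(BJ)/def2-SVP, and is set against the gas phase; the barrier is counted from the minimum at the reactant end of the path; up to 0.5 kcal/mol counts as about the same. The calculation finds a barrier of 43.9 kcal/mol in the gas phase. For acetonitrile, the conductor-like model raises the barrier by 1.1 kcal/mol; SMD raises it by 0.5 kcal/mol: the second counts as about the same as in the gas phase. For toluene, the conductor-like model raises the barrier by 0.6 kcal/mol; SMD raises it by 0.1 kcal/mol: the second counts as about the same as in the gas phase. Between the two solvents in the conductor-like model the barrier differs by 0.5 kcal/mol, which counts as about the same. Charges are IAO charges. The labelled atoms are C3, the methylene carbon, N8, the nitrogen, and C5, the terminal carbon of the isocyanide group as drawn, and at them the C3-N8 bond breaks and the C3-C5 bond forms. Signs aside, the labelled atoms bear about as much charge at the transition state as at the reactant end of the path. Take 100 steps computed alike whose labelled atoms bear about as much charge, signs aside, at the transition state: acetonitrile in the conductor-like model lowers the barrier in 51 of them, leaves it about the same in 33 and raises it in 16; this step is among the 16 with the higher barrier; in SMD acetonitrile leaves this step's barrier about the same.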